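In `CC(=O)[C:9]#[N+:1][S-:6].C1C[C:8](=[O:2])C1>>CC(=O)[C:9]1=[N:1][S:6][O:2][C:8]12CCC2`, the bonds you have to make are C9-C8 and S6-O2, and the multiple bonds that have to give way are C9-N1 and C8-O2. The step drawn here, read from left to right, is a 1,3-dipolar cycloaddition of a nitrile sulfide to a carbonyl group. This way round is one of two ways in which these two partners could add; calculation alone does not settle which way such partners take in an experiment. What are the two molecules? The one on the left, `CC(=O)[C:9]#[N+:1][S-:6]`, is built on a chain of C9, N1 and S6: C9 is triple-bonded to N1, N1 bears a formal positive charge, S6 bears a formal negative charge, and an acetyl group sits on C9. Its partner, `[O:2]=[C:8]1CCC1`, is cyclobutanone: C8 is the carbonyl carbon of a four-membered ring, and O2 is its oxygen. And what do you find in the product, `CC(=O)[C:9]1=[N:1][S:6][O:2][C:8]12CCC2`? C8-O2 drops to a single bond, C9-N1 is drawn as a double bond, and both formal charges are gone. The new ring has five atoms: C9, N1, S6, O2 and C8. C8 stands in that ring and in the four-membered ring at once. The zero of every barrier is the separated molecules; the level is B3LYP-D3(BJ)/def2-SVP throughout, and the kind of energy is electronic; a solvent model enters by single points alone, on the geometries optimised in the gas phase. This step has a barrier of 14.0 kcal/mol in the gas phase and one of 17.0 kcal/mol in a conductor-like polarizable continuum model of acetonitrile, a shift of +3.0 kcal/mol with the change of medium. Among the steps counted for the class, 49 in all, the shifts centre on a median of +3.8 kcal/mol, with eight of ten inside +2.1 kcal/mol to +5.4 kcal/mol; this step is not one of the counted; it lies within that span; most steps with a note of their own were left out of such counts, and so was this one. If a further step of this class is in question, the class's rule gives that step's barrier in the conductor-like model of acetonitrile as the one in the gas phase plus 3.8 kcal/mol, in most cases within 1.7 kcal/mol, the span's greatest distance from the median; the margin tells how well the one medium's barrier can stand in for the other's, nothing on the continuum model's accuracy. For the step at hand, 14.0 kcal/mol plus 3.8 kcal/mol gives 17.8 kcal/mol, and the calculation in the conductor-like model of acetonitrile has 17.0 kcal/mol; the gap, 0.8 kcal/mol, lies inside the margin; with nothing added the gap would be 3.0 kcal/mol.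

How often such an estimate holds was counted on some computed cases of the class; for further cases it may hold less often.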